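`FC(F)(F)[C:6]#[N+:5][O-:9].C/[CH:1]=[CH:8]\Cl>>C[C@@H:1]1[C:6](C(F)(F)F)=[N:5][O:9][C@@H:8]1Cl`

`FC(F)(F)[C:6]#[N+:5][O-:9].CC/[CH:8]=[CH:1]\C>>CC[C@H:8]1[O:9][N:5]=[C:6](C(F)(F)F)[C@H:1]1C`

Read from left to right, both reactions drawn here are of one class: each is a 1,3-dipolar cycloaddition of a nitrile oxide to an alkene.

A single group separates the two structures: C8 of the alkene carries a chlorine atom in the chloro member and an ethyl group in the ethyl member. Everything else in the two drawings is shared. One reactant in both is the same nitrile oxide, a chain of C6, N5 and O9 with a triple bond between C6 and N5, a positive formal charge on N5, a negative formal charge on O9 and a trifluoromethyl group on C6. The other reactant is an open-chain alkene with its double bond between C1 and C8 and a methyl group on C1, drawn cis to the group on C8. In each reaction two bonds form, C6-C1 and O9-C8. C1-C8 drops to a single bond, and C6-N5 drops to a double bond. The varied group sits directly on C8, one of the two atoms of the alkene that take up a new bond. Each product is a five-membered ring, an isoxazoline, made up of O9, N5, C6, C1 and C8. In this ring the trifluoromethyl group stays on C6, the methyl group on C1 and the varied group on C8, now bonded to the ring oxygen O9. C1 and C8 are stereocentres in both products.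

No structure is optimised anew for either level: the geometries are those of B3LYP-D3(BJ)/def2-SVP; at 1.0 kcal/mol or less a gap counts as too close to call; the zero of both barriers is the separated molecules; electronic energy and the gas phase apply to every barrier here. At B3LYP-D3(BJ)/def2-SVP, the chloro member has a barrier of 8.6 kcal/mol and the ethyl member one of 5.5 kcal/mol; the ethyl member's is the lower by 3.1 kcal/mol. At ωB97M-V/def2-TZVP the barrier is 13.9 kcal/mol for the chloro member and 10.5 kcal/mol for the ethyl member, a gap of 3.4 kcal/mol with the ethyl member as the lower. Going from B3LYP-D3(BJ)/def2-SVP to ωB97M-V/def2-TZVP, the barrier of the chloro member moves by +5.3 kcal/mol, that of the ethyl member by +5.0 kcal/mol; taken as the ethyl member's barrier less the chloro member's, the gap is -3.1 kcal/mol at B3LYP-D3(BJ)/def2-SVP and -3.4 kcal/mol at ωB97M-V/def2-TZVP, a move of 0.3 kcal/mol. Across 781 counted pairs of 884 reactions in this class, a gap moves by 0.3 kcal/mol in the median where a barrier moves by 4.8 kcal/mol (sizes alone), and by 0.6 kcal/mol or less in eight pairs of ten; the order that is called at B3LYP-D3(BJ)/def2-SVP, in 445 pairs, stands at ωB97M-V/def2-TZVP in 409, is turned round in none and is too close to call in 36; this pair is one of those counted. As for a further pair of this class, the gap at ωB97M-V/def2-TZVP is estimated as the gap at B3LYP-D3(BJ)/def2-SVP, plus or minus 0.6 kcal/mol in eight cases of ten; a single barrier is another matter: its median move, 4.8 kcal/mol, is at least twice the gap's, 0.3 kcal/mol; these numbers are on the change of level alone, not on how true either level is. Worked on this pair: a move of 0.3 kcal/mol, within the allowance of 0.6 kcal/mol; and the order stands: the lower barrier is the ethyl member's at B3LYP-D3(BJ)/def2-SVP and at ωB97M-V/def2-TZVP.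

How often such an estimate holds was counted on some computed cases of the class; for further cases it may hold less often.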